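`C[C:9]1=[CH:4][CH2:1][CH:11]=[C:2](c2cc(F)cc(F)c2)[CH2:10]1`

Two ring carbons carry the hydrogens that leave: H1 sits on C1 and H10 on C10. C10 stands between C9, which bears the methyl group, and C2, which bears the difluorophenyl ring with its two fluorine atoms. C1 stands between C4 and C11, and neither of these carries a substituent. In the reactant the six-membered ring holds two double bonds, C4-C9 and C2-C11, and these separate C1 from C10 on both sides.

The reaction as drawn is `C[C:9]1=[CH:4][CH2:1][CH:11]=[C:2](c2cc(F)cc(F)c2)[CH2:10]1>>C[c:9]1[cH:4][cH:1][cH:11][c:2](-c2cc(F)cc(F)c2)[cH:10]1.[H][H]`. The step drawn here, read from left to right, is a loss of dihydrogen from a cyclohexa-1,4-diene to an arene. H1-H10 forms, while H1-C1 and C10-H10 break.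

From the structures one would expect a single cyclic shift of the two hydrogens. The forecaster expected the path to run in one stage, with a single transition state and no intermediate. The forecaster reasoned that formation of the arene ring would leave the energy balance close to even, so that the transition state should lie near the middle of the path. The forecaster argued that the barrier would come from two carbon-hydrogen bonds having to weaken at once, with the hydrogen-hydrogen bond forming only late enough to compensate. The two substituents were thought to break the symmetry between the hydrogens. The forecaster reasoned that radical or cationic character at C10 would be spread over its neighbours better than at C1, so that C10-H10 should change before H1-C1, but the premise is mistaken: such character spreads from C10 to C4 and C11, and it is from C1 that it reaches the substituted C9 and C2.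

Now for what the calculation finds. The level is B3LYP-D3(BJ)/def2-SVP in the gas phase and the energies are given in electronic energy, unless something else is named; a barrier is counted from the minimum at the reactant end of the path. By bond order is meant the Wiberg bond order in the IAO basis.

Look at the three bonds H1-H10, H1-C1 and C10-H10. At 2% of the stretch of the path in which the bonds change the electronic energy at B3LYP-D3(BJ)/def2-SVP in the gas phase is 20.9 kcal/mol above the minimum at the reactant end of the path, with H1-H10 at 1.62 Å (bond order 0.04), H1-C1 at 1.15 Å (0.86), C10-H10 at 1.14 Å (0.87).

Where does the transition state lie? The transition state comes at 36% of the stretch of the path in which the bonds change. The blind forecast that the transition state would be central holds: judged by how far the bond changes have come, the transition state is central.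

Look again at H1-H10, H1-C1 and C10-H10. At 36% of the stretch of the path in which the bonds change the electronic energy at B3LYP-D3(BJ)/def2-SVP in the gas phase is 46.4 kcal/mol above the minimum at the reactant end of the path, with H1-H10 at 1.03 Å (bond order 0.43), H1-C1 at 1.51 Å (0.45), C10-H10 at 1.50 Å (0.46). The point at 36% of that stretch is not the path's end: its energy stands 47.8 kcal/mol above the minimum at the product end of the path. The step comes with a -1.4 kcal/mol reaction energy in electronic energy between the minima at the two ends of the path at B3LYP-D3(BJ)/def2-SVP in the gas phase.

How high is the barrier? The calculation gives a barrier in electronic energy above the minimum at the reactant end of the path at B3LYP-D3(BJ)/def2-SVP in the gas phase that comes to 46.4 kcal/mol. Beside it stands a barrier in electronic energy above the minimum at the reactant end of the path at ωB97M-V/def2-TZVP//B3LYP-D3(BJ)/def2-SVP in the gas phase that comes to 50.0 kcal/mol. The blind forecast of 43.0 kcal/mol for the barrier in electronic energy above the minimum at the reactant end of the path at B3LYP-D3(BJ)/def2-SVP in the gas phase was 3.4 kcal/mol too low.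

Do H1-C1 and C10-H10 change one after the other? The blind forecast that C10-H10 would change before H1-C1 along the path does not hold: along the path H1-C1 and C10-H10 change together. H1-C1 is half changed at 35% of the stretch of the path in which the bonds change, and C10-H10 is half changed at 36% of that stretch. H1-C1 and C10-H10 are about equally far along at the transition state.

How many stages does the path have? The blind forecast that the path would run in one stage holds: the path runs in one stage.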